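Start with what the drawing alone can settle: which groups sit on or next to the reacting atoms. The cyclobutyl member reacts as `C=C/[CH:9]=[CH:7]\[CH:2]=[CH:3]/[CH2:5]C1CCC1>>C=C[CH2:9]/[CH:7]=[CH:2]\[CH:3]=[CH:5]\C1CCC1`. H5 leaves C5 and lands on C9, so the H5-C5 bond breaks and the H5-C9 bond forms. In the drawn product, C5-C3 and C2-C7 rise to double bonds, while C3-C2 and C7-C9 drop to single bonds. C5 carries the cyclobutyl ring, and C9 carries a vinyl group. The trifluoromethoxy member, `C=C/[CH:9]=[CH:7]\[CH:2]=[CH:3]/[CH2:5]OC(F)(F)F`, differs at one place: an oxygen stands on C5, and the trifluoromethyl group hangs from that oxygen. The change therefore sits directly on an atom that loses a bond, while C9, the atom that gains one, has the same vinyl group in both members.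

What should such a swap do to the barrier? The forecaster reasoned that a cyclobutyl group would give the delocalized transition state no strong help. It reasoned that an oxygen on C5 would weaken the breaking carbon-hydrogen bond. The forecaster argued that the trifluoromethyl group would drain the oxygen lone pairs, yet that enough should remain to overlap with the p orbital developing at C5. It expected conjugation in the product to add pull as well. The forecaster concluded that the trifluoromethoxy member would have the lower barrier, and it guessed a figure for the gap.

Energies are given in electronic energy at ωB97M-V/def2-TZVP//B3LYP-D3(BJ)/def2-SVP in the gas phase and a barrier is counted from the reactant at its lowest located minimum, unless something else is named. The blind forecast that the trifluoromethoxy member would have the lower barrier holds: the barrier in electronic energy above the reactant at its lowest located minimum at ωB97M-V/def2-TZVP//B3LYP-D3(BJ)/def2-SVP in the gas phase for the cyclobutyl member, 41.9 kcal/mol, is higher than that for the trifluoromethoxy member, 38.8 kcal/mol. On the size of the gap, the blind forecast of 2.0 kcal/mol for the gap by which the trifluoromethoxy member would lie below the other, both barriers taken in electronic energy above the reactant at its lowest located minimum at ωB97M-V/def2-TZVP//B3LYP-D3(BJ)/def2-SVP in the gas phase, came out 1.1 kcal/mol too small, which counts as a hit. How does the difference read from one member to the other? The barrier in electronic energy above the reactant at its lowest located minimum at ωB97M-V/def2-TZVP//B3LYP-D3(BJ)/def2-SVP in the gas phase of the trifluoromethoxy member lies 3.1 kcal/mol below that of the cyclobutyl member.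

A gap between two barriers leaves open what happens at the transition states themselves. By bond order is meant the Wiberg bond order in the IAO basis, at B3LYP-D3(BJ)/def2-SVP. The group stands on C5. The bond to ask about next is H5-C5, then H5-C9. Does the change on C5 show up in those two bonds, in length or in progress? The two members are about the same in the H5-C9 distance, the H5-C5 distance, the share of its change in bond order that H5-C9 has made and the share of its change in bond order that H5-C5 has made, all at the transition state. That leaves the balance inside each member. Within the cyclobutyl member, H5-C5 at the transition state of the cyclobutyl member, 1.43 Å, is shorter than H5-C9, 1.49 Å. Turning to the other member, at the transition state of the trifluoromethoxy member, H5-C5 and H5-C9 are about equally far along. Where on the path do the two saddle points stand? The transition state is central in both members. And where does the step end? The reaction energy in electronic energy between the reactant and the product, each at its lowest located minimum at ωB97M-V/def2-TZVP//B3LYP-D3(BJ)/def2-SVP in the gas phase for the cyclobutyl member, 2.6 kcal/mol, and that for the trifluoromethoxy member, 3.1 kcal/mol, are about the same. One check remains: do the two barriers keep their order in the second set of energies? The barrier in electronic energy above the reactant at its lowest located minimum at B3LYP-D3(BJ)/def2-SVP in the gas phase for the cyclobutyl member, 39.7 kcal/mol, is higher than that for the trifluoromethoxy member, 36.7 kcal/mol.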